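`O=[C:1]=[CH:8]Cl.CC(C)(C)[CH:4]=[O:2]>>CC(C)(C)[C@@H:4]1[C@H:8](Cl)[C:1](=O)[O:2]1`

`O=[C:1]=[CH:8]Cl.CC(C)[CH:4]=[O:2]>>CC(C)[C@H:4]1[C@@H:8](Cl)[C:1](=O)[O:2]1`

One class holds both reactions shown: taken from left to right as drawn, either one is a [2+2] cycloaddition of a ketene with a carbonyl compound to a beta-lactone.

One ketene is common to both reactions. On the left-hand side of the tert-butyl member and of the isopropyl member stand two separate molecules: the ketene, in which C1 is doubly bonded to C8 and C8 bears a chlorine atom and a hydrogen, and an aldehyde, in which C4 is doubly bonded to O2 and bears a hydrogen. The right-hand side of each member holds one molecule, a beta-lactone with a four-membered ring. Its ring atoms are C1, C8, C4 and O2, in that sequence around the ring. In both members two bonds form, C8-C4 and C1-O2, and these are the bonds that the right-hand side has and the left-hand side has not. C8-C1 drops to a single bond, and C4-O2 drops to a single bond. The changed group is the substituent on C4: a tert-butyl group in the tert-butyl member, an isopropyl group in the isopropyl member. On the left-hand side that group is bonded to the aldehyde carbon C4; on the right-hand side it is bonded to C4 as a ring atom, next to O2 and C8.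

Lower means more negative or less positive, and a lower member is named only where the two differ by more than 1.0 kcal/mol; the four reaction energies are electronic energies, computed for the gas phase; one definition serves both members: right-hand side less left-hand side, taken between the separate, relaxed molecules of the two sides; structures are not part of the comparison: reactants and products are those optimised at B3LYP-D3(BJ)/def2-SVP for both levels.

For the reaction energy at B3LYP/def2-SVP the calculation returns -29.8 kcal/mol for the tert-butyl member and -32.6 kcal/mol for the isopropyl member; the isopropyl member's reaction energy is the lower of the two, by 2.8 kcal/mol.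

Taken at B3LYP-D3(BJ)/def2-SVP, the reaction energy is -36.6 kcal/mol in the tert-butyl member's case and -38.4 kcal/mol in the isopropyl member's, so that the isopropyl member lies 1.8 kcal/mol lower.

On paper, the isopropyl member's reaction forwards and the tert-butyl member's backwards add up to an exchange, whose energy is the isopropyl member's reaction energy less the tert-butyl member's.

On going from B3LYP/def2-SVP to B3LYP-D3(BJ)/def2-SVP the reaction energy of the tert-butyl member shifts by -6.8 kcal/mol, the one of the isopropyl member by -5.8 kcal/mol; the difference reads -2.8 kcal/mol at B3LYP/def2-SVP and -1.8 kcal/mol at B3LYP-D3(BJ)/def2-SVP and so changes by 1.0 kcal/mol.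

In this class, where 461 pairs of 357 reactions are counted, a pair's difference changes by a median of 0.9 kcal/mol, against 5.4 kcal/mol for a reaction energy alone, both as sizes; in eight pairs out of ten the change is 1.5 kcal/mol or less; a lower member is named at B3LYP/def2-SVP in 396 pairs; at B3LYP-D3(BJ)/def2-SVP that member stays lower in 379, gives way in none, and the call is too close in 17; this pair was itself counted for the class.

For one more pair from the class, take the difference at B3LYP-D3(BJ)/def2-SVP to be its value at B3LYP/def2-SVP: within 1.5 kcal/mol of that value eight times out of ten; the lower member stays the lower in 379 of 396 pairs that can be ranked; a difference changes by 0.9 kcal/mol in the median, a reaction energy on its own shifts by 5.4 kcal/mol: at least twice as much; the counts compare one setting with the other and give no verdict on either level.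

The rule, applied to this pair, misses by 1.0 kcal/mol, within the 1.5 kcal/mol allowed; and the isopropyl member keeps the lower reaction energy from B3LYP/def2-SVP to B3LYP-D3(BJ)/def2-SVP.

How often such an estimate holds was counted on some computed cases of the class; for further cases it may hold less often.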